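`CCOC(=O)[N-:1]/[N+:9](C)=[N:7]/C.C[C:3]#[CH:8]`

The ring of atoms in which the bonds change has five members: N1, N9, N7, C8 and C3. The reaction as drawn is `CCOC(=O)[N-:1]/[N+:9](C)=[N:7]/C.C[C:3]#[CH:8]>>CCOC(=O)[N:1]1[N:9](C)[N:7](C)[CH:8]=[C:3]1C`. As drawn, from left to right, this step is a 1,3-dipolar cycloaddition of an azimine to an alkyne.

On the left stand two molecules. In the azimine the three nitrogens form a chain, N1, N9, N7. N1 carries the ethoxycarbonyl group and the formal negative charge. N9, in the middle of the chain, carries a methyl group and the formal positive charge, and a double bond joins it to N7, which carries a methyl group of its own. The alkyne has its triple bond between C3, which bears a methyl group, and C8, which bears a hydrogen. On the right, all five atoms lie in one ring, and each substituent stays on its atom.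

Two bonds form, N7-C8 and N1-C3: each end of the nitrogen chain bonds to one carbon of the alkyne, and this closes the ring. N7-N9 drops to a single bond, and C8-C3, drawn triple on the left, is drawn double on the right.

For the numbers, what follows is electronic energy at B3LYP-D3(BJ)/def2-SVP in the gas phase wherever nothing else is named, with each barrier counted from the complex of the two partners. Likewise, by bond order is meant the Wiberg bond order in the IAO basis.

How long are N7-C8 and N1-C3 at a point on the way up, and where does the energy stand there? 24% into the stretch of the path in which the bonds change, the electronic energy at B3LYP-D3(BJ)/def2-SVP in the gas phase stands at 13.3 kcal/mol above the complex of the two partners; N7-C8 is 2.26 Å long (bond order 0.19), N1-C3 is 2.44 Å long (0.14).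

Where on the path does the transition state lie? The transition state lies at 38% of the stretch of the path in which the bonds change.

How high does it stand? The climb to it comes to a barrier of 15.3 kcal/mol in electronic energy above the complex of the two partners at B3LYP-D3(BJ)/def2-SVP in the gas phase. Beside it stands a barrier of 19.3 kcal/mol in electronic energy above the complex of the two partners at ωB97M-V/def2-TZVP//B3LYP-D3(BJ)/def2-SVP in the gas phase.

How far have the bond changes come at this saddle point? Judged by how far the bond changes have come at the transition state, 30% on average (under 40% early, over 60% late), the transition state is early; the per cent of the stretch says where it lies on the way, which is another measure. Along the path the bonds change in one stage.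

On the other side of the saddle point, what lengths and bond orders do N7-C8 and N1-C3 reach? 97% into the stretch of the path in which the bonds change, the electronic energy at B3LYP-D3(BJ)/def2-SVP in the gas phase stands at 34.3 kcal/mol below the complex of the two partners; N7-C8 is 1.45 Å long (bond order 1.06), N1-C3 is 1.60 Å long (0.88). The point at 97% of that stretch is not the path's end: its energy stands 13.2 kcal/mol above the minimum at the product end of the path. The step carries a -47.5 kcal/mol reaction energy in electronic energy between the minima at the two ends of the path at B3LYP-D3(BJ)/def2-SVP in the gas phase.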